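`C=C[CH2:2][N:4](C)[C:1](N)=O`

Which of the bonds C1-H2, C2-H2 and N4-C1 has to be made and which broken in `C=C[CH2:2][N:4](C)[C:1](N)=O>>C=C/[CH:2]=[N:4]\C.N[CH:1]=O`? What is called its class here: steps of two public data sets, computed anew, whose bonds form, break and change in order between the same elements and in the same pattern as this one's.

C1-H2 forms, C2-H2 breaks and N4-C1 breaks. That makes one new bond and two lost ones, and one molecule gives two.

What is the starting molecule? It is a urea. Its carbonyl carbon, C1, bears the oxygen, an unsubstituted amino group and N4. N4 is the substituted nitrogen of the urea: besides C1 it bears a methyl group and C2. C2 is the methylene carbon of an allyl group. It bears two hydrogens, H2 being one of them, and a vinyl group, and it is bonded to N4.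

Where does H2 have to go? C1 and C2 are both attached to N4, so H2 passes between two neighbours of the same nitrogen. The vinyl group, the methyl group, the amino group and the oxygen stay on the atoms that bear them.

What do the reacting atoms make at the saddle point? They form a ring of four atoms: C1, H2, C2 and N4.

What comes out? C2-N4 rises to a double bond, and this gives an imine in which C2 bears the vinyl group and one hydrogen and N4 bears the methyl group. The second product is formamide: C1 holds the former H2 where N4 stood.

Geometries from B3LYP-D3(BJ)/def2-SVP; on them electronic energies in the gas phase, barriers from the minimum at the reactant end of the path. -1.0 kcal/mol: by so much this step's barrier moves from M06-2X/def2-TZVP, 96.3 kcal/mol, to ωB97M-V/def2-TZVP, 95.3 kcal/mol. Its class, 86 steps computed alike, has a median of -1.1 kcal/mol for that change, with eight of ten from -2.0 kcal/mol to -0.3 kcal/mol: this step lies inside that span. For a next step of this class computed alike: add the class's median to the barrier at M06-2X/def2-TZVP and allow for 0.9 kcal/mol: in eight of ten or more of these steps the sum lay that near the barrier at ωB97M-V/def2-TZVP. On this step itself 96.3 kcal/mol with the median added gives 95.2 kcal/mol, 0.1 kcal/mol from the 95.3 kcal/mol at ωB97M-V/def2-TZVP: within that allowance; taken as it is, the barrier at M06-2X/def2-TZVP misses that at ωB97M-V/def2-TZVP by 1.0 kcal/mol; this step is itself among the 86 steps counted.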